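A chlorine atom, a methyl group and a cyano group sit on or next to the reacting atoms in `C[C:4](=[CH2:8])/[CH:7]=[CH:1]/Cl.N#C[C:3]#[CH:6]>>C[C:4]1=[CH:7][C@H:1](Cl)[CH:6]=[C:3](C#N)[CH2:8]1`. The step drawn here, read from left to right, is a Diels-Alder reaction with an alkyne as the dienophile.

What does each molecule bring? The diene is `[CH2:8]=[C:4](C)/[CH:7]=[CH:1]/Cl`, a chain of four carbons in the order C8, C4, C7, C1. Its double bonds are C8-C4 and C7-C1, and the single bond C4-C7 joins them. C8 is a methylene end with two hydrogens. C4 carries the methyl group, and C7 carries one hydrogen. C1, the other end of the chain, carries one hydrogen and the chlorine atom. The alkyne is `[CH:6]#[C:3]C#N`, with its triple bond between C3 and C6. C3 carries the cyano group, and C6 is the terminal carbon with one hydrogen.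

Which atoms of the two molecules join? Two bonds form, C8-C3 and C1-C6. The methylene end of the diene meets the alkyne carbon that carries the cyano group, and the chlorine-bearing end meets the terminal alkyne carbon.

What becomes of the bonds already there? C8-C4 drops to a single bond, and so does C7-C1. C4-C7 rises to a double bond. C3-C6 drops from a triple bond to a double bond.

What is new in the product? `C[C:4]1=[CH:7][C@H:1](Cl)[CH:6]=[C:3](C#N)[CH2:8]1` is a six-membered carbon ring with two double bonds, C4-C7 and C3-C6. C1 is now a stereocentre of the ring, bearing chlorine and hydrogen, and C8 is a ring methylene.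

Electronic energies in the gas phase, barriers from the separated molecules; both levels on geometries from B3LYP-D3(BJ)/def2-SVP. Between B3LYP/def2-SVP and B3LYP-D3(BJ)/def2-SVP this step's barrier moves by -7.7 kcal/mol: from 21.8 kcal/mol to 14.1 kcal/mol. Of its class 78 steps are computed alike: for them that move has a median of -8.5 kcal/mol, and eight of ten lie between -9.8 kcal/mol and -7.3 kcal/mol: this step lies inside that span. In eight of ten or more of these steps the class's median, added to the barrier at B3LYP/def2-SVP, gave the barrier at B3LYP-D3(BJ)/def2-SVP to within 1.3 kcal/mol: on a next step of the class computed alike allow for that much. For this step too the sum came within the allowance: 13.3 kcal/mol, 0.8 kcal/mol from its barrier at B3LYP-D3(BJ)/def2-SVP.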